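Which groups sit on or next to the reacting atoms of `CC(C)(C)OC(=O)[C@H]1C[C@H:9]2[N:4]=[N:8][C@@H:6]1[CH:2]=[N:3]2>>CC(C)(C)OC(=O)[C@H]1C[CH:9]=[N:3][CH:2]=[CH:6]1.[N:8]#[N:4]`? C6 and C9 each carry one hydrogen. C6 is bonded to a ring carbon that bears the tert-butyl ester group and one hydrogen, C9 is bonded to a methylene group, and those two neighbouring carbons are bonded to each other.

As drawn, from left to right, this step is a retro-Diels-Alder loss of dinitrogen from the bicyclic adduct of an azine and an alkene.

How is the reactant built? C6 and C9 are its bridgeheads, joined by three bridges of two atoms each: N8 and N4, with N8 on C6 and a double bond between them; C2 and N3, with C2 on C6 and a double bond between them; and the ester-bearing carbon with the methylene carbon.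

Which bonds break? C6-N8 and N4-C9 break, and these are the two bonds that tie the nitrogen bridge to the bridgeheads.

What leaves? N8 and N4 depart as dinitrogen, and N8-N4 rises to a triple bond.

What is new in the ring that remains? The product is a single ring of six atoms, five carbons and one nitrogen. C9-N3 rises to a double bond, C6-C2 rises to a double bond, and N3-C2 drops to a single bond. C9 now bears its hydrogen, the methylene group and N3; C6 bears its hydrogen, the ester-bearing carbon and C2.

Electronic energies in the gas phase, barriers from the reactant at its lowest located minimum; both levels on geometries from B3LYP-D3(BJ)/def2-SVP. Between M06-2X/def2-TZVP and ωB97M-V/def2-TZVP this step's barrier moves by +1.3 kcal/mol: from 9.5 kcal/mol to 10.8 kcal/mol. That move has a median of +1.3 kcal/mol in its class (376 steps computed alike) and runs from +1.2 kcal/mol to +1.5 kcal/mol in eight of ten: this step lies inside that span. Take the barrier at M06-2X/def2-TZVP of a next step computed alike and add the median of its class; the barrier at ωB97M-V/def2-TZVP should lie within 0.2 kcal/mol of that: eight of ten or more of the counted steps lay inside. This step's own barriers, 9.5 kcal/mol at M06-2X/def2-TZVP and 10.8 kcal/mol at ωB97M-V/def2-TZVP, differ by 1.3 kcal/mol; adding the median gives 10.8 kcal/mol and leaves 0.0 kcal/mol: within the allowance. This step is itself among the 376 steps counted.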